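Two bonds have to be made in `CCC[C:5]#[N+:6][S-:2].c1csc([CH:4]=[CH2:1])c1>>CCC[C:5]1=[N:6][S:2][C@H:4](c2cccs2)[CH2:1]1`: C5-C1 and S2-C4. No bond has to be broken outright. C5-N6 drops to a double bond, from the triple bond drawn in the reactant. C1-C4 drops to a single bond, from the double bond of the vinyl group. One reactant, `CCC[C:5]#[N+:6][S-:2]`, supplies a chain of three reacting atoms: C5 bears the propyl group and is triply bonded to N6, N6 carries the formal positive charge, and S2 at the end of the chain carries the formal negative charge. The other reactant, `[CH2:1]=[CH:4]c1cccs1`, is a thiophene ring with a vinyl group on the carbon next to its sulfur: C4 is the vinyl carbon attached to the ring, and C1 is the methylene end. The two ends of the chain, C5 and S2, are the atoms that gain a neighbour, and the vinyl carbons supply those neighbours. The pairing as drawn joins S2 to C4, the carbon bearing the thiophene ring, and C5 to C1, the methylene end. C5 has two neighbours in the reactant and three in the product. S2 has one neighbour in the reactant and two in the product. N6 keeps its two neighbours, C5 and S2. The product, `CCC[C:5]1=[N:6][S:2][C@H:4](c2cccs2)[CH2:1]1`, carries no formal charges. It holds two five-membered rings: the thiophene ring, carried over unchanged, and a new ring of three carbons, one nitrogen and one sulfur. C4, bonded to hydrogen, the thiophene ring, C1 and S2, is a stereocentre in the product, drawn as a single configuration. All of these changes belong to one reaction step.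

Each number in a solvent rests on single points at the gas-phase geometries, in electronic energy at B3LYP-D3(BJ)/def2-SVP, and is set against the gas phase; the barrier is counted from the complex of the two partners; up to 0.5 kcal/mol counts as about the same. For this step the calculation finds a barrier of 12.8 kcal/mol in the gas phase. In the conductor-like model acetonitrile raises the barrier by 0.1 kcal/mol and toluene raises it by 0.1 kcal/mol: both count as about the same as in the gas phase. In SMD acetonitrile leaves the barrier unchanged to the tenth of a kcal/mol and toluene raises it by 0.2 kcal/mol: both count as about the same as in the gas phase. The conductor-like model and SMD lie within 0.5 kcal/mol of each other in the barrier, for each solvent. By charge is meant the IAO charge. The labelled atoms are C1 and C4, the vinyl carbons, and C5, N6 and S2, the chain of the propyl-bearing reactant; at them C5-C1 and S2-C4 form, C5-N6 drops to a double bond and C1-C4 drops to a single bond. The labelled atoms bear about as much charge, whatever its sign, at the transition state as at the reactant end of the path. Take 100 steps computed alike whose labelled atoms bear about as much charge, signs aside, at the transition state: acetonitrile in the conductor-like model lowers the barrier in 48 of them, leaves it about the same in 35 and raises it in 17; this step is among the 35 with about the same barrier; in SMD acetonitrile leaves this step's barrier about the same.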